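`OC[C@@H:2]1[O:4][CH2:5][CH2:6]1`

The bonds at stake are C2-C6, C5-O4, C6-C5 and C2-O4, all four in the step `OC[C@@H:2]1[O:4][CH2:5][CH2:6]1>>[CH2:5]=[CH2:6].OC[CH:2]=[O:4]`. This step is classed by the bonds that change in it: a carbon-carbon bond breaks, a carbon-oxygen bond breaks, a carbon-carbon single bond becomes a double bond and a carbon-oxygen single bond becomes a double bond; the other members are steps that start from one molecule, taken from two public data sets and computed anew, that share this pattern. Membership goes by the changing bonds and by which of them share an atom, not by what else the molecule bears; the largest member has 9 non-hydrogen atoms.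

The reactant `OC[C@H:2]1[CH2:6][CH2:5][O:4]1` is an oxetane, a saturated ring of four atoms closed by C2, O4, C5 and C6. O4 is an ether oxygen joined to C2 and C5. C5 and C6 are methylene carbons joined to each other, and C6 is also joined to C2. C2 is the one substituted ring atom: it carries a single hydrogen and a hydroxymethyl group, and it is a stereocentre as drawn. The step takes one molecule to two. C2-C6 breaks and C5-O4 breaks; these two bonds share no atom, and the ring comes apart into two pieces. C6-C5 rises to a double bond, and C2-O4 rises to a double bond. At the saddle point the reacting atoms form a ring of four atoms. The products are ethene `[CH2:5]=[CH2:6]`, whose C5 and C6 each bear two hydrogens, and the aldehyde `[O:4]=[CH:2]CO`, in which C2 bears its hydrogen, the hydroxymethyl group and the carbonyl oxygen O4.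

Geometries from B3LYP-D3(BJ)/def2-SVP; on them electronic energies in the gas phase, barriers from the minimum at the reactant end of the path. From B3LYP-D3(BJ)/def2-SVP to ωB97M-V/def2-TZVP this step's barrier goes from 63.7 kcal/mol to 64.6 kcal/mol: by +0.9 kcal/mol. The 99 steps of its class computed alike show +3.8 kcal/mol in the median for that change, eight of ten between +1.7 kcal/mol and +5.4 kcal/mol: this step lies under the lower end of that span. To estimate the barrier at ωB97M-V/def2-TZVP of a next step computed alike, take its barrier at B3LYP-D3(BJ)/def2-SVP, add the median of the class and keep 2.1 kcal/mol as allowance; eight of ten or more of the counted steps lay inside. Left as it stands, this step's 63.7 kcal/mol at B3LYP-D3(BJ)/def2-SVP lies 0.9 kcal/mol from its barrier at ωB97M-V/def2-TZVP; the sum with the median, 67.5 kcal/mol, is 2.9 kcal/mol off, outside the allowance; on this step the median added makes the miss larger, not smaller. This step is itself among the 99 steps counted.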